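`C[C@@:3]1(C(F)F)[CH:2]=[CH:8][O:6]1>>C/[C:3](C(F)F)=[CH:2]/[CH:8]=[O:6]`

`C[C@:3]1(c2cc(F)cc(F)c2)[CH:2]=[CH:8][O:6]1>>C/[C:3](c1cc(F)cc(F)c1)=[CH:2]/[CH:8]=[O:6]`

Taken from left to right as drawn, the one reaction is a four-electron ring opening of a 2H-oxete and so is the other.

Both reactions share one core on the left-hand side: a four-membered ring of C3, C2, C8 and O6, with a double bond between C2 and C8 and with O6 bonded to both C8 and C3. In the difluoromethyl member and in the 3,5-difluorophenyl member alike, C3 is the saturated ring carbon and bears a methyl group and the varied group. On the right-hand side of each reaction stands an open chain, an unsaturated aldehyde in which C3, C2, C8 and O6 lie in sequence. The same bonds change in both reactions. O6-C3 breaks, and the ring is gone. C2-C3 rises to a double bond. O6-C8 rises to a double bond. C8-C2 drops to a single bond. The one group that differs is the group on C3. In the difluoromethyl member it is a carbon bearing two fluorine atoms and one hydrogen, bonded directly to C3. In the 3,5-difluorophenyl member it is a benzene ring bonded to C3 through one ring carbon, with fluorine atoms on both positions meta to that carbon. On both sides of each reaction this group sits on C3, an atom whose bonds change: on the left-hand side on the carbon that holds O6, on the right-hand side on a carbon of the C2-C3 double bond.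

Reaction energies are ranked with their signs, the more negative being the lower, and not ranked at 1.0 kcal/mol or less apart; a reaction energy is, for both members, the difference between the reactant and the product, each at its lowest located minimum, left-hand side subtracted from right-hand side; gas phase and electronic energy are common to the four reaction energies; at neither level is a structure relaxed again: reactants and products stand as optimised at B3LYP-D3(BJ)/def2-SVP. At B3LYP/def2-SVP the reaction energy of the difluoromethyl member is -24.9 kcal/mol and that of the 3,5-difluorophenyl member -27.4 kcal/mol: a difference of 2.5 kcal/mol, and the 3,5-difluorophenyl member lies lower. At B3LYP-D3(BJ)/def2-SVP the difluoromethyl member shows a reaction energy of -24.9 kcal/mol, the 3,5-difluorophenyl member one of -27.6 kcal/mol; the 3,5-difluorophenyl member's reaction energy is the lower of the two, by 2.7 kcal/mol. The 3,5-difluorophenyl member's reaction energy less the difluoromethyl member's equals the energy of an exchange on paper, in which the 3,5-difluorophenyl member's reaction runs forwards and the difluoromethyl member's backwards. Between B3LYP/def2-SVP and B3LYP-D3(BJ)/def2-SVP the shifts in reaction energy are 0.0 kcal/mol for the difluoromethyl member, -0.2 kcal/mol for the 3,5-difluorophenyl member; the difference between the two changes by 0.2 kcal/mol, from -2.5 kcal/mol to -2.7 kcal/mol. For 368 pairs from 264 reactions of the class, a reaction energy shifts by 0.6 kcal/mol in the median, a difference by 0.3 kcal/mol (sizes only); eight in ten differences change by 0.6 kcal/mol at most; for the 310 pairs that can be ranked at B3LYP/def2-SVP, the ranking at B3LYP-D3(BJ)/def2-SVP is the same in 297, reversed in none and too close to call in 13; this pair is part of that count. If the pair is a new one of this class, take the difference at B3LYP-D3(BJ)/def2-SVP to be its value at B3LYP/def2-SVP: within 0.6 kcal/mol of that value eight times out of ten; in 297 of the 310 ranked pairs the lower member stays the same; single reaction energies are shifted at least twice as much, 0.6 kcal/mol against 0.3 kcal/mol in the median; agreement between the two settings is counted; the accuracy of either level is a separate matter. This pair's own difference changes by 0.2 kcal/mol between the two settings, within the rule's 0.6 kcal/mol; the ranking is the same both times: the 3,5-difluorophenyl member lies lower at B3LYP/def2-SVP and at B3LYP-D3(BJ)/def2-SVP.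

How often such an estimate holds was counted on some computed cases of the class; for further cases it may hold less often.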